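Start with the drawing: `CC[C:9]#[N+:6][O-:2].CO[C:1]#[CH:5]>>CC[c:9]1[n:6][o:2][c:1](OC)[cH:5]1`. On one side stands the nitrile oxide `CC[C:9]#[N+:6][O-:2]`, with an ethyl group on C9, and with O2 at the other end of the dipole, past N6. On the other side stands the alkyne `[CH:5]#[C:1]OC`, with a hydrogen on C5 and a methoxy group on C1. The product is `CC[c:9]1[cH:5][c:1](OC)[o:2][n:6]1`, a five-membered ring. C9-C5 forms and O2-C1 forms. The other member, `CC[C:9]#[N+:6][O-:2].C[C:1]#[CH:5]>>CC[c:9]1[n:6][o:2][c:1](C)[cH:5]1`, is drawn the same way, with a methyl group on C1. That is the one change, and it sits directly on an atom that gains a bond.

From the structures one would expect the methoxy group to push electron density from its oxygen lone pair into the triple bond. The forecaster reasoned that this would make C5 electron-rich and C1 electron-poor, and that both would suit the orientation drawn. A methyl group should be a weak donor, and the alkyne that carries it should be a less activated partner. The forecaster expected the methoxy member to have the lower barrier, and it also guessed a size for the gap.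

The setting, unless another is named: electronic energy, ωB97M-V/def2-TZVP//B3LYP-D3(BJ)/def2-SVP, the gas phase, with a barrier measured from the separated molecules. The blind forecast that the methoxy member would have the lower barrier holds: the barrier in electronic energy above the separated molecules at ωB97M-V/def2-TZVP//B3LYP-D3(BJ)/def2-SVP in the gas phase for the methoxy member, 13.6 kcal/mol, is lower than that for the methyl member, 14.8 kcal/mol. On the size of the effect, the blind forecast of 3.0 kcal/mol for the gap by which the methoxy member would lie below the other, both barriers taken in electronic energy above the separated molecules at ωB97M-V/def2-TZVP//B3LYP-D3(BJ)/def2-SVP in the gas phase, came out 1.8 kcal/mol too large, which counts as a hit. From one member to the other, the barrier in electronic energy above the separated molecules at ωB97M-V/def2-TZVP//B3LYP-D3(BJ)/def2-SVP in the gas phase of the methoxy member lies 1.2 kcal/mol below that of the methyl member. The barrier in electronic energy above the separated molecules at B3LYP-D3(BJ)/def2-SVP in the gas phase for the methoxy member, 8.3 kcal/mol, is lower than that for the methyl member, 10.7 kcal/mol.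

Next come the transition states, where the reacting atoms form a ring of five atoms in each member. By bond order is meant the Wiberg bond order in the IAO basis, by charge the IAO charge, at B3LYP-D3(BJ)/def2-SVP. The transition state is early in both members. The group stands on C1. The bonds to ask about are O2-C1 and C9-C5. The two members are about the same in the share of its change in bond order that C9-C5 has made, the share of its change in bond order that O2-C1 has made and the charge on C9, all at the transition state. The two alkyne carbons come next. At C1, which carries the group, the charge on C1 at the transition state of the methoxy member, 0.19 e, is more positive than that at the transition state of the methyl member, 0.02 e. At C5, the charge on C5 at the transition state of the methyl member, -0.27 e, is more positive than that at the transition state of the methoxy member, -0.33 e. Where the step ends, the reaction energy in electronic energy between the separate, relaxed molecules of the two sides at ωB97M-V/def2-TZVP//B3LYP-D3(BJ)/def2-SVP in the gas phase for the methyl member, -84.7 kcal/mol, is higher than that for the methoxy member, -94.4 kcal/mol. Then O2, the atom that bonds to C1: the charge on O2 at the transition state of the methoxy member, -0.39 e, is more negative than that at the transition state of the methyl member, -0.34 e.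

Does the charge on O2 go along with the barrier in this pair?

In this pair the lower barrier in electronic energy above the separated molecules at ωB97M-V/def2-TZVP//B3LYP-D3(BJ)/def2-SVP in the gas phase goes with the more negative charge on O2 at the transition state.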